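`CC(C)/[CH:8]=[S+:4]/[O-:2].C/[CH:7]=[CH:3]/C(F)(F)F`

The left-hand molecule carries an isopropyl group on C8, and C8 is doubly bonded to S4, which bears a formal positive charge and holds O2 with a formal negative charge. In the other molecule a carbon-carbon double bond joins C7, which carries a methyl group, to C3, which carries a trifluoromethyl group. The reaction as drawn is `CC(C)/[CH:8]=[S+:4]/[O-:2].C/[CH:7]=[CH:3]/C(F)(F)F>>CC(C)[C@H:8]1[S:4][O:2][C@H:7](C)[C@H:3]1C(F)(F)F`. As drawn, from left to right, this step is a 1,3-dipolar cycloaddition of a sulfine (a thiocarbonyl oxide) to an alkene.

The two ends of the chain C8, S4, O2 meet the two ends of the double bond: C8 is joined to C3 and O2 to C7, so two new bonds form, C8-C3 and O2-C7, and a ring of five atoms closes. C8-S4 drops to a single bond, and C3-C7 drops to a single bond. In the product C8 keeps the isopropyl group, C7 the methyl group and C3 the trifluoromethyl group, while S4 and O2 stand side by side in the ring. At the saddle point the reacting atoms form a ring of five atoms, and the transition state is exo. Endo and exo go by the alkene's methyl group here, and not by its trifluoromethyl group.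

The saddle point and the minima on both sides were optimised at B3LYP-D3(BJ)/def2-SVP; the other levels, B3LYP/def2-SVP, PBE0-D3(BJ)/def2-TZVP and ωB97M-V/def2-TZVP, are single points on those geometries. How far does the barrier of this one saddle point differ from level to level, and how high is it at each? Barriers are counted from the separated molecules; unless something else is named they are given in electronic energy, in the gas phase, at B3LYP-D3(BJ)/def2-SVP.

The dispersion term comes up for inspection at the outset, and at B3LYP-D3(BJ)/def2-SVP, in electronic energy, the D3(BJ) dispersion term lowers the barrier, counted from the separated molecules, by 10.4 kcal/mol. A change of both functional and basis set comes next, and in electronic energy in the gas phase, the change from B3LYP-D3(BJ)/def2-SVP to PBE0-D3(BJ)/def2-TZVP//B3LYP-D3(BJ)/def2-SVP raises the barrier, counted from the separated molecules, by 10.5 kcal/mol. The remaining level closes the series of shifts, and in electronic energy in the gas phase, the change from B3LYP-D3(BJ)/def2-SVP to ωB97M-V/def2-TZVP//B3LYP-D3(BJ)/def2-SVP raises the barrier, counted from the separated molecules, by 12.4 kcal/mol. As for the barriers themselves, the barrier in electronic energy above the separated molecules in the gas phase, always with the saddle point and the minima on both sides as optimised at B3LYP-D3(BJ)/def2-SVP, comes to 5.5 kcal/mol at B3LYP-D3(BJ)/def2-SVP, 15.9 kcal/mol at B3LYP/def2-SVP, 16.0 kcal/mol at PBE0-D3(BJ)/def2-TZVP and 17.9 kcal/mol at ωB97M-V/def2-TZVP.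

What does each level give for the whole step, from the separate reactants to the relaxed product? The level of the optimisation assigns the step a reaction energy in electronic energy between the separate, relaxed molecules of the two sides at B3LYP-D3(BJ)/def2-SVP in the gas phase that comes to -42.0 kcal/mol. Next stands a reaction energy in electronic energy between the separate, relaxed molecules of the two sides at B3LYP/def2-SVP//B3LYP-D3(BJ)/def2-SVP in the gas phase that comes to -32.2 kcal/mol. After it comes a reaction energy in electronic energy between the separate, relaxed molecules of the two sides at PBE0-D3(BJ)/def2-TZVP//B3LYP-D3(BJ)/def2-SVP in the gas phase that comes to -30.1 kcal/mol. The series closes with a reaction energy in electronic energy between the separate, relaxed molecules of the two sides at ωB97M-V/def2-TZVP//B3LYP-D3(BJ)/def2-SVP in the gas phase that comes to -32.3 kcal/mol.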